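`COc1ccccc1[C:1](=[CH2:4])[CH2:6][Se@:9](C)=[O:2]`

Note to self, reading the drawing. Se9 carries a methyl group and O2, and its third neighbour is the methylene carbon C6; C6 is joined to C1, which bears an aryl ring with a methoxy group ortho to C1 and a double bond to the methylene end C4. The reaction as drawn: `COc1ccccc1[C:1](=[CH2:4])[CH2:6][Se@:9](C)=[O:2]>>COc1ccccc1[C:1]([CH2:4][O:2][Se:9]C)=[CH2:6]`. The step drawn here, read from left to right, is a [2,3]-sigmatropic rearrangement of an allylic sulfoxide or selenoxide (the Mislow-Evans type). The reactant is an allylic selenoxide with a stereocentre drawn at Se9, and O2 is doubly bonded to that selenium. On the product side, O2 links C4 to Se9, and the only carbon on Se9 is the methyl carbon. C4-O2 forms, joining the methylene end to the oxygen, and C6-Se9 breaks. C1-C6 rises to a double bond, which leaves C6 as the new methylene end; C4-C1 drops to a single bond; Se9-O2 drops to a single bond. At the saddle point the reacting atoms C1, C4, O2, Se9 and C6 form a ring of five atoms. Every barrier is taken from the reactant at its lowest located minimum; no structure was relaxed in a solvent model: each such model acts on the gas-phase geometries as they are; barriers are told in electronic energy, at B3LYP-D3(BJ)/def2-SVP. This step has a barrier of 10.8 kcal/mol in the gas phase and one of 13.2 kcal/mol in a conductor-like polarizable continuum model of acetonitrile: a change of +2.4 kcal/mol. Taking the 157 counted steps of the class together, eight of ten shifts lie from +1.9 kcal/mol to +3.4 kcal/mol, around a median of +2.8 kcal/mol; this step, itself counted, lies within that span. If a further step of this class is in question, the class's rule gives that step's barrier in the conductor-like model of acetonitrile as the one in the gas phase plus 2.8 kcal/mol, plus or minus 0.9 kcal/mol, the span's greatest distance from the median; that margin is on the change of medium alone. For the step at hand, 10.8 kcal/mol plus 2.8 kcal/mol gives 13.6 kcal/mol; the barrier computed in the conductor-like model of acetonitrile is 13.2 kcal/mol, and that leaves 0.4 kcal/mol, inside the margin; with nothing added the gap would be 2.4 kcal/mol.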